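What can be read off the drawing before any number is asked for? The reactant `C[C:4](C[CH:6]=O)=[C:1](N)[NH2:8]` has a double bond between C1 and C4. C1 bears two amino groups, one of them N8 with the hydrogen H8. C4 bears a methyl group and a methylene group, and that methylene carries the formyl carbon C6 with its hydrogen H6. The products are `[H]/[N:8]=[C:1](\N)[C:4]1(C)C[C:6]1=O` and `[H][H]`.

Which bonds have to change? C4-C6 forms and closes a ring of three carbons, C4, the methylene carbon and C6, with the carbonyl oxygen still on C6. H8-H6 forms as the bond of dihydrogen. C6-H6 breaks, and N8-H8 breaks. C1-C4 drops to a single bond, and C1-N8 rises to a double bond. The reacting atoms C4, C1, N8, H8, H6 and C6 make up a ring of six atoms at the saddle point.

What would one expect from the structures alone? The forecaster reasoned that the two nitrogens on C1 should make C4 a nucleophile toward the carbonyl carbon. It reasoned that a protic hydrogen on nitrogen and a hydridic formyl hydrogen could pair up by their opposite polarity. The forecaster expected the small carbonyl ring and the expulsion of dihydrogen from two sigma bonds to be costly, so that the barrier should be very high. The forecaster thought that the ring bond should still be long at the saddle point, and that the bond from nitrogen to hydrogen should be substantially stretched. It expected the hydrogen transfer to be the further advanced of the two changes.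

How long are the four bonds at the saddle point? The calculation gives H8-H6 at 0.90 Å and C4-C6 at 2.06 Å and C6-H6 at 1.81 Å and N8-H8 at 1.57 Å at the transition state. On the ring bond: the forecast of 2.05 Å for C4-C6 came out 0.01 Å too short, which counts as a hit. On the bond from nitrogen to hydrogen: the forecast of 1.35 Å for N8-H8 came out 0.22 Å too short.

Lengths of different kinds of bond are hard to set against each other, and a common scale is needed: by bond order is meant the Wiberg bond order in the IAO basis, by charge the IAO charge, at B3LYP-D3(BJ)/def2-SVP on the data set's geometries. On the two bonds to hydrogen that break, C6-H6 has made 74% of its change in bond order at the transition state, and N8-H8 has made 67% of its change in bond order. For the two bonds that form, H8-H6 has made 61% of its change in bond order, and C4-C6 has made 26% of its change in bond order. On which of the two forecast bonds is further along: the blind forecast that N8-H8 would be further along than C4-C6 at the transition state holds: N8-H8 is further along than C4-C6 at the transition state. The other two comparisons with the ring bond can be stated as well: H8-H6 is further along than C4-C6 at the transition state, and at the transition state, C6-H6 is further along than C4-C6. How evenly do the changes stand? The calculation gives a synchronicity of 0.82 at the transition state, and on average the four forming and breaking bonds stand at 57% of their change in bond order at the transition state. As to which side the saddle point looks like, this is a central transition state.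

Do the two hydrogens carry the opposite polarity that was pictured? The calculation gives H6 with a charge of -0.11 e at the transition state and H8 with a charge of 0.10 e. What of the two carbons that close the ring? It finds C4 with a charge of -0.11 e and C6 with a charge of 0.40 e.

Only now the energies, and what has to be known about them comes in front: energies are given in electronic energy at B3LYP-D3/TZVP in the gas phase, unless something else is named, and a barrier is counted from the reactant as the data set optimised it on its own. The energies are the RGD1 data set's own, at B3LYP-D3/TZVP; the set assigned the saddle point to this reaction with a trained classifier and reports no path followed from it at a DFT level; bond orders and charges are ours, at B3LYP-D3(BJ)/def2-SVP on the data set's geometries. How high is the climb? The calculation gives a barrier of 100.3 kcal/mol in electronic energy at B3LYP-D3/TZVP in the gas phase (above the reactant as the data set optimised it on its own). On that number, the blind forecast of 66.0 kcal/mol for the barrier in electronic energy at B3LYP-D3/TZVP in the gas phase (above the reactant as the data set optimised it on its own) came out 34.3 kcal/mol too low. How do the two sides compare? The calculation gives a reaction energy of 44.8 kcal/mol in electronic energy at B3LYP-D3/TZVP in the gas phase (between the molecules of the two sides, each as the data set optimised it on its own). For the way back from the cyclic ketone and dihydrogen the calculation gives a reverse barrier of 55.4 kcal/mol in electronic energy at B3LYP-D3/TZVP in the gas phase (above the separate products, each as the data set optimised it on its own).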